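Student: How high is the barrier when the acetyl group in `[H]/N=C(/N=C\C)C(C)=O` shifts over to give `CC(=O)C(C)N=C=N`, and what does the transition state look like?

Tutor: Let us begin with what a forecaster could see when asked this question blind. It had the two drawn structures, the list of bonds that change, the method and the medium. It had no energy, no distance and no bond order from any calculation.

With labels the step is `[H]/N=[C:9](/[N:2]=[CH:8]\C)[C:3](C)=O>>C[C:3](=O)[CH:8](C)[N:2]=[C:9]=N`. In the reactant the acetyl carbon C3 is bonded to C9, and N2 joins C9 to C8. In the product C3 is bonded to C8. The bond C3-C8 forms and the bond C9-C3 breaks. The bond C9-N2 rises to a double bond, and C8-N2 drops to a single bond. The four reacting atoms C3, C9, N2 and C8 make up a ring at the transition state.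

Now the reasoning from the structures alone. The forecaster reasoned that a ring this small would force both partial bonds to be long. It thought that the carbonyl oxygen could lend a lone pair toward the receiving carbon, and that the nitrogen lone pairs should help as the acetyl group leaves. The forecaster judged that the two sides should lie close in energy, so it expected a transition state in the middle. It expected the two partial bonds to be alike in length. For the barrier, the forecaster argued that a tight arrangement of four centres with an acyl carbon in transit should cost a good deal of energy.

Next, the geometry of the saddle point. The calculation gives C3-C8 at 2.09 Å and C9-C3 at 2.01 Å at the transition state. To say how much of each bond is there we need a convention: charges are IAO charges and bond orders are Wiberg bond orders in the IAO basis, at B3LYP-D3(BJ)/def2-SVP on the data set's geometries. By that measure the calculation finds C3-C8 with a bond order of 0.36 at the transition state and C9-C3 with a bond order of 0.33. On how far each has changed: C3-C8 has made 38% of its change in bond order, and C9-C3 has made 64% of its change in bond order. For the pair as a whole, the two forming and breaking bonds have made 51% of their change in bond order on average. The two bonds to nitrogen appear in the calculation as C9-N2 with a bond order of 1.48 and C8-N2 with a bond order of 1.25.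

Now we need energies, and a word on how they are quoted: unless something else is named, an energy here is an electronic energy at B3LYP-D3/TZVP in the gas phase, and a barrier is counted from the reactant as the data set optimised it on its own. The energies are the RGD1 data set's own, at B3LYP-D3/TZVP; the set assigned the saddle point to this reaction with a trained classifier and reports no path followed from it at a DFT level; bond orders and charges are ours, at B3LYP-D3(BJ)/def2-SVP on the data set's geometries. For your question on the height, the calculation gives a barrier in electronic energy at B3LYP-D3/TZVP in the gas phase (above the reactant as the data set optimised it on its own) that comes to 73.0 kcal/mol. Between the two sides it gives a -3.6 kcal/mol reaction energy in electronic energy at B3LYP-D3/TZVP in the gas phase (between the molecules of the two sides, each as the data set optimised it on its own). For the way back it gives a reverse barrier of 76.6 kcal/mol in electronic energy at B3LYP-D3/TZVP in the gas phase (above the product as the data set optimised it on its own).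

That leaves the verdicts, item by item. On the forming bond: the blind forecast of 2.05 Å for C3-C8 at the transition state was 0.04 Å too short, which counts as a hit. On the breaking bond: the forecast of 2.05 Å for C9-C3 was 0.04 Å too long, which counts as a hit. On the position of the saddle point: the blind forecast that the transition state would be central holds: the saddle point is central. On the barrier: the blind forecast of 40.0 kcal/mol for the barrier in electronic energy at B3LYP-D3/TZVP in the gas phase (above the reactant as the data set optimised it on its own) was 33.0 kcal/mol too low.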